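`[H]/N=[CH:8]\[CH2:1][CH2:9][NH:5]C`

C8 carries one hydrogen and is doubly bonded to the imine nitrogen, and its other neighbour is the methylene carbon C1. C9, the second methylene carbon, is joined to C1 and to N5, and N5 bears a hydrogen and a methyl group. The reaction as drawn is `[H]/N=[CH:8]\[CH2:1][CH2:9][NH:5]C>>[CH2:1]=[CH2:9].[H]/N=[CH:8]\[NH:5]C`. What has to change between the two sides? N5-C8 forms, C1-C8 breaks, C9-N5 breaks and C9-C1 rises to a double bond. The reacting atoms C8, C1, C9 and N5 make up a ring of four atoms at the transition state.

The forecaster reasoned that N5 would attack the electrophilic C8 with its lone pair. It thought that N5 would shed its bond to C9 while N5-C8 formed. It reasoned that C1-C8 would be the last to go, only after C9 had acquired carbanion-like character. The forecaster argued that the bent angles of so tight a ring would make the climb very costly. It pictured a transition state roughly midway along the path. The forecaster concluded that C1-C8 would break on the descent, and that this would give the path a distinct second stage.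

Each claim needs a test, and each test needs its terms: barriers are counted from the minimum at the reactant end of the path; unless something else is named they are given in electronic energy, in the gas phase, at B3LYP-D3(BJ)/def2-SVP. For the bonds, the bond orders are of Wiberg's kind, in the IAO basis and the charges are IAO charges.

Take N5-C8: how long is it at the first point worth checking? 26% into the stretch of the path in which the bonds change, the electronic energy at B3LYP-D3(BJ)/def2-SVP in the gas phase stands at 46.3 kcal/mol above the minimum at the reactant end of the path; N5-C8 is 1.84 Å long (bond order 0.39), C1-C8 is 1.79 Å long (0.84), C9-N5 is 1.48 Å long (0.97).

And where along the path does the saddle point stand? The transition state comes at 59% of the stretch of the path in which the bonds change. On its placing, the blind forecast that the transition state would be central holds: judged by how far the bond changes have come, the transition state is central. Which lengths belong to the saddle point? 59% into the stretch of the path in which the bonds change, the electronic energy at B3LYP-D3(BJ)/def2-SVP in the gas phase stands at 71.1 kcal/mol above the minimum at the reactant end of the path; N5-C8 is 1.54 Å long (bond order 0.84), C1-C8 is 2.23 Å long (0.33), C9-N5 is 1.72 Å long (0.64).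

How high is that saddle point, though? The calculation finds a barrier of 71.1 kcal/mol in electronic energy above the minimum at the reactant end of the path at B3LYP-D3(BJ)/def2-SVP in the gas phase. Beside it stands a barrier of 73.3 kcal/mol in electronic energy above the minimum at the reactant end of the path at ωB97M-V/def2-TZVP//B3LYP-D3(BJ)/def2-SVP in the gas phase. The blind forecast of 60.0 kcal/mol for the barrier in electronic energy above the minimum at the reactant end of the path at B3LYP-D3(BJ)/def2-SVP in the gas phase was 11.1 kcal/mol too low.

Do N5-C8 and C9-N5 move in step, or does one of them go ahead? Along the path N5-C8 changes before C9-N5. And what of C9-N5 against C1-C8? The blind forecast that C9-N5 would change before C1-C8 along the path has the numbers leaning against it: they put C1-C8 ahead, though not by enough on every measure for a firm call.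

Does the path break into separate parts? The forecast that the path would run in two stages does not hold: the path has a single stage.

What remains of C1-C8 and C9-N5 further on? 97% into the stretch of the path in which the bonds change, the electronic energy at B3LYP-D3(BJ)/def2-SVP in the gas phase stands at 34.2 kcal/mol above the minimum at the reactant end of the path; N5-C8 is 1.41 Å long (bond order 1.07), C1-C8 is 2.69 Å long (0.01), C9-N5 is 2.30 Å long (0.06). At 97% of that stretch the path is not yet at its end: the energy there lies 25.2 kcal/mol above the minimum at the product end of the path. The calculation gives a 9.0 kcal/mol reaction energy in electronic energy between the minima at the two ends of the path at B3LYP-D3(BJ)/def2-SVP in the gas phase.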